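`CS/[CH:8]=[CH:1]/[CH:7]=[CH2:3].c1coc([CH:5]=[O:6])n1>>CS[C@@H:8]1[CH:1]=[CH:7][CH2:3][O:6][C@@H:5]1c1ncco1`

`CS/[CH:8]=[CH:1]/[CH:7]=[CH2:3].CC(=O)OC[CH:5]=[O:6]>>CS[C@@H:8]1[CH:1]=[CH:7][CH2:3][O:6][C@@H:5]1COC(C)=O`

Taken from left to right as drawn, each of the two reactions is a hetero-Diels-Alder reaction of a diene with a heterodienophile.

Both reactions start from the same diene: the four-carbon chain C8, C1, C7, C3, with a methylthio group on C8 and double bonds at C8-C1 and C7-C3. In each case its partner on the left-hand side is an aldehyde, with carbonyl carbon C5 and carbonyl oxygen O6. The right-hand side of each member is one molecule built on a six-membered ring of C8, C1, C7, C3, O6 and C5. That ring has two bonds the left-hand side lacks: C8-C5 forms, and C3-O6 forms. No bond is lost outright. C8-C1 drops to a single bond, C7-C3 drops to a single bond, C5-O6 drops to a single bond, and C1-C7 rises to a double bond.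

The one change between the members is the group on C5. The oxazol-2-yl member carries a five-membered ring there, attached through the ring carbon between its oxygen and nitrogen. The acetoxymethyl member carries a methylene carbon there, with the ester further off. On the left-hand side this group sits directly on the aldehyde carbon C5; on the right-hand side it sits directly on ring carbon C5, next to C8 and O6.

Which member has the lower, that is the more negative, reaction energy is said only for differences above 1.0 kcal/mol; right-hand side less left-hand side, taken between the separate, relaxed molecules of the two sides: that is either member's reaction energy; structures are not part of the comparison: reactants and products are those optimised at B3LYP-D3(BJ)/def2-SVP for both levels; neither the kind of energy nor the medium changes: each number is an electronic reaction energy in the gas phase.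

The reaction energies at B3LYP-D3(BJ)/def2-SVP are -23.1 kcal/mol (the oxazol-2-yl member) and -28.3 kcal/mol (the acetoxymethyl member): the acetoxymethyl member is lower in reaction energy by 5.2 kcal/mol.

For the reaction energy at ωB97M-V/def2-TZVP the calculation returns -25.3 kcal/mol for the oxazol-2-yl member and -28.6 kcal/mol for the acetoxymethyl member; the acetoxymethyl member's reaction energy is the lower of the two, by 3.3 kcal/mol.

Subtracting the oxazol-2-yl member's reaction energy from the acetoxymethyl member's gives the energy of a formal exchange: the acetoxymethyl member's reaction forwards, the oxazol-2-yl member's backwards.

From B3LYP-D3(BJ)/def2-SVP to ωB97M-V/def2-TZVP, -2.2 kcal/mol is the shift of the oxazol-2-yl member's reaction energy and -0.3 kcal/mol that of the acetoxymethyl member's; the difference was -5.2 kcal/mol and becomes -3.3 kcal/mol: a change of 1.9 kcal/mol.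

Within the class (1,499 counted pairs from 1,358 reactions), this change of level shifts a reaction energy by 1.3 kcal/mol and the difference within a pair by 0.5 kcal/mol, median sizes; in eight pairs out of ten the difference changes by at most 1.3 kcal/mol; a lower member can be named at B3LYP-D3(BJ)/def2-SVP in 1,075 pairs: at ωB97M-V/def2-TZVP the same member is lower in 960, the other in 2, and the call is too close in 113; this pair is one of the pairs counted for the class.

In the case of one more pair from this class, take the difference as it stands at B3LYP-D3(BJ)/def2-SVP and use that value at ωB97M-V/def2-TZVP: eight pairs out of ten stay within 1.3 kcal/mol; in 960 of the 1,075 ranked pairs the lower member stays the same; single reaction energies are shifted at least twice as much, 1.3 kcal/mol against 0.5 kcal/mol in the median; the accuracy of either level is not what these counts test.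

This pair's own difference changes by 1.9 kcal/mol between the two settings, outside the rule's 1.3 kcal/mol; at B3LYP-D3(BJ)/def2-SVP as at ωB97M-V/def2-TZVP, the lower reaction energy belongs to the acetoxymethyl member.

How often such an estimate holds was counted on some computed cases of the class; for further cases it may hold less often.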